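In `Fc1cc(F)cc([N+:8]([BH3-:3])=[CH2:9])c1>>Fc1cc(F)cc([N:8]([BH2:3])[CH3:9])c1`, H3-C9 has to be made and B3-H3 has to be broken. On the left side, B3 carries H3 and two further hydrogens and has a formal minus charge. It is bonded to N8, which has a formal plus charge, the difluorophenyl ring and a double bond to C9. On the right side the formal charges are gone, C9 is a methyl group and B3 keeps two hydrogens. C9-N8 drops to a single bond. H3 travels from B3 to C9, and the ring with its two fluorine atoms stands on N8 on both sides.

The step drawn here, read from left to right, is a hydride shift from boron to carbon in the Lewis adduct of a borane and an imine. The step starts from the Lewis adduct of the borane and the imine, and the B-N bond stays; the saddle point and the path are computed here for that adduct alone, in the gas phase.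

The saddle point and the minima on both sides were optimised at B3LYP-D3(BJ)/def2-SVP, and every other level here is a single point on those structures. A synthetic chemist wants two things from this. How high is the barrier for moving H3 from B3 to C9? And how far does that number shift when the same structures go to another level? What follows is electronic energy at B3LYP-D3(BJ)/def2-SVP in the gas phase, with each barrier counted from the reactant at its lowest located minimum, wherever nothing else is named.

Take the shifts before the barriers. Start with the dispersion term: at B3LYP-D3(BJ)/def2-SVP, in electronic energy, the D3(BJ) dispersion term moves the barrier, counted from the reactant at its lowest located minimum, by 0.2 kcal/mol: the two values count as about the same. Then the basis set changes with the dispersion term kept: set against B3LYP-D3(BJ)/def2-SVP, B3LYP-D3(BJ)/6-31G(d)//B3LYP-D3(BJ)/def2-SVP moves the barrier, counted from the reactant at its lowest located minimum, by 0.5 kcal/mol: the two values count as about the same; both barriers are in electronic energy in the gas phase. Three other levels remain. On the same structures, set against B3LYP-D3(BJ)/def2-SVP, M06-2X/def2-TZVP//B3LYP-D3(BJ)/def2-SVP moves the barrier, counted from the reactant at its lowest located minimum, by 0.3 kcal/mol: the two values count as about the same; both barriers are in electronic energy in the gas phase. Next in line, set against B3LYP-D3(BJ)/def2-SVP, PBE0-D3(BJ)/def2-TZVP//B3LYP-D3(BJ)/def2-SVP lowers the barrier, counted from the reactant at its lowest located minimum, by 1.6 kcal/mol; both barriers are in electronic energy in the gas phase. For the last of the three, set against B3LYP-D3(BJ)/def2-SVP, ωB97M-V/def2-TZVP//B3LYP-D3(BJ)/def2-SVP moves the barrier, counted from the reactant at its lowest located minimum, by 0.2 kcal/mol: the two values count as about the same; both barriers are in electronic energy in the gas phase.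

Now the barriers themselves, in the same order of levels. In the calculation, keeping the structures of the saddle point and of the minima on both sides as B3LYP-D3(BJ)/def2-SVP gave them, the barrier in electronic energy above the reactant at its lowest located minimum in the gas phase is 25.6 kcal/mol at B3LYP-D3(BJ)/def2-SVP, 25.4 kcal/mol at B3LYP/def2-SVP, 26.1 kcal/mol at B3LYP-D3(BJ)/6-31G(d), 25.9 kcal/mol at M06-2X/def2-TZVP, 24.0 kcal/mol at PBE0-D3(BJ)/def2-TZVP and 25.8 kcal/mol at ωB97M-V/def2-TZVP.

Now the reaction energies, for the two ends of the step, again level by level. The calculation has a reaction energy that comes to -33.8 kcal/mol in electronic energy between the reactant and the product, each at its lowest located minimum at B3LYP-D3(BJ)/def2-SVP in the gas phase. With the dispersion term left out, the step has a reaction energy that comes to -34.0 kcal/mol in electronic energy between the reactant and the product, each at its lowest located minimum at B3LYP/def2-SVP//B3LYP-D3(BJ)/def2-SVP in the gas phase. The change of basis set comes with a reaction energy that comes to -32.9 kcal/mol in electronic energy between the reactant and the product, each at its lowest located minimum at B3LYP-D3(BJ)/6-31G(d)//B3LYP-D3(BJ)/def2-SVP in the gas phase. The next level has a reaction energy that comes to -35.2 kcal/mol in electronic energy between the reactant and the product, each at its lowest located minimum at M06-2X/def2-TZVP//B3LYP-D3(BJ)/def2-SVP in the gas phase. After it stands a reaction energy that comes to -33.6 kcal/mol in electronic energy between the reactant and the product, each at its lowest located minimum at PBE0-D3(BJ)/def2-TZVP//B3LYP-D3(BJ)/def2-SVP in the gas phase. The series closes with a reaction energy that comes to -34.0 kcal/mol in electronic energy between the reactant and the product, each at its lowest located minimum at ωB97M-V/def2-TZVP//B3LYP-D3(BJ)/def2-SVP in the gas phase.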